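`C[C@H:8]1[CH2:5][C:2](c2ccoc2)=[N:3]1`

A methyl group stands on C8 and a furan ring on C2, bound there through a ring carbon that has no bond to the furan oxygen. C5, the atom between them, bears two hydrogens and no group; C8 also bears one hydrogen, and N3 bears no substituent at all. The step as drawn is `C[C@H:8]1[CH2:5][C:2](c2ccoc2)=[N:3]1>>C/[CH:8]=[N:3]/[C:2](c1ccoc1)=[CH2:5]`. Its left side, `C[C@H:8]1[CH2:5][C:2](c2ccoc2)=[N:3]1`, is a four-membered ring of three carbons and one nitrogen. Around that ring the atoms run C8, C5, C2, N3 and back to C8, with a double bond between C2 and N3 and single bonds elsewhere. The right side, `[CH2:5]=[C:2](/[N:3]=[CH:8]/C)c1ccoc1`, holds no such ring: the same atoms form an open chain in the order C5, C2, N3, C8, with the methyl group at the C8 end. Both sides contain the same atoms, so this is the isomerisation of one molecule, with no partner entering or leaving.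

Now the bonds, read across the arrow. C5-C8 breaks: this is the ring bond joining the methylene carbon to the carbon that bears the methyl group. C5-C2 rises to a double bond. N3-C8 rises to a double bond. C2-N3 drops to a single bond. One bond breaks, no new bond forms, and the other three changes are changes of order along the chain. The product therefore has two double bonds separated by the single bond C2-N3, with C5 as a methylene end. The furan ring stays attached to C2, and none of its bonds changes as drawn. C8 is a stereocentre as drawn on the left and a doubly bonded carbon on the right, where the methyl group and C2 stand on opposite sides of N3-C8. A single saddle point lies between ring and chain. How high does it lie?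

Energies are electronic, at B3LYP-D3(BJ)/def2-SVP; the barrier is counted from the minimum at the reactant end of the path; each number in a solvent rests on single points at the gas-phase geometries and is set against the gas phase; 0.5 kcal/mol or less counts as about the same. For the opening of the ring, the calculation finds a barrier of 31.6 kcal/mol in the gas phase. Acetonitrile raises the barrier by 0.2 kcal/mol in the conductor-like model and raises it by 1.0 kcal/mol in SMD: the first counts as about the same as in the gas phase. Toluene raises the barrier by 0.1 kcal/mol in the conductor-like model and raises it by 0.8 kcal/mol in SMD: the first counts as about the same as in the gas phase. Between the two solvents in the conductor-like model the barrier differs by 0.1 kcal/mol, which counts as about the same. By charge is meant the IAO charge. The labelled atoms are C2, N3, C5 and C8, the ring atoms of the drawn reactant; at them C5-C8 breaks, C5-C2 rises to a double bond, N3-C8 rises to a double bond, and C2-N3 drops to a single bond. Signs aside, the labelled atoms bear 0.11 e more charge at the transition state than at the reactant end of the path. Take 100 steps computed alike whose labelled atoms bear over 0.10 e more charge, signs aside, at the transition state: acetonitrile in the conductor-like model lowers the barrier in 64 of them, leaves it about the same in 20 and raises it in 16; this step is among the 20 with about the same barrier; in SMD acetonitrile raises this step's barrier.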